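Which bonds have to be made, and which have to be broken, in `[CH:4]#[N+:8][S-:5].c1cncc([C:3]2=[CH:9]CCC2)c1>>c1cncc([C@:3]23CCC[C@H:9]2[S:5][N:8]=[CH:4]3)c1`? Two bonds form: C4-C3 and S5-C9. Neither is present on the left of the arrow, and both are present on the right. Nothing breaks outright, but two multiple bonds lose order. C4-N8 is a triple bond on the left and a double bond on the right. C3-C9 is a double bond on the left, and it drops to a single bond.

Now take the partners one at a time. On one side you have `[CH:4]#[N+:8][S-:5]`, a chain of three heavy atoms, C4, N8 and S5, with a hydrogen on C4. N8 carries the formal positive charge and S5 the formal negative charge. On the other side you have `[CH:9]1=[C:3](c2cccnc2)CCC1`, a cyclopentene with a six-membered nitrogen-containing ring on one alkene carbon. That carbon is C3, and its alkene partner C9 carries a hydrogen.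

Which end of the chain meets which alkene carbon? Read it off the drawn product: C4 is bonded to C3, and S5 is bonded to C9. The two ends of the chain have each found one end of the alkene, and N8 gains no new neighbour.

What does each atom hold at the end? C3 has four carbon neighbours: C4, C9, a ring methylene and a carbon of the six-membered ring. C4 keeps its hydrogen and stays bonded to N8. S5 starts with one bond, to N8, and ends with two, to N8 and C9. The formal charges are gone from the drawn product.

Now walk round the new ring: C3, C4, N8, S5, C9 and back to C3. That ring has five members. It shares C3-C9 with the original carbocycle, which also has five members. The six-membered ring stands on C3 on both sides of the arrow, and none of its bonds changes.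

How high is the barrier to this step?

Each number in a solvent rests on single points at the gas-phase geometries, in electronic energy at B3LYP-D3(BJ)/def2-SVP, and is set against the gas phase; the barrier is counted from the complex of the two partners; up to 0.5 kcal/mol counts as about the same. The calculation finds a barrier of 10.6 kcal/mol in the gas phase. In the conductor-like model acetonitrile raises the barrier by 1.2 kcal/mol and toluene raises it by 0.6 kcal/mol. In SMD acetonitrile raises the barrier by 1.4 kcal/mol and toluene raises it by 1.0 kcal/mol. For each solvent the two continuum models, the conductor-like one and SMD, give barriers within 0.5 kcal/mol of each other. The charges are IAO charges. The labelled atoms are the carbon C4, the nitrogen N8 and the sulfur S5 of the chain, along with the alkene carbons C3 and C9; C4-C3 and S5-C9 form, C4-N8 goes from a triple to a double bond, and C3-C9 drops to a single bond. Signs aside, the labelled atoms bear about as much charge at the transition state as at the reactant end of the path. In every 100 steps computed alike whose labelled atoms bear about as much charge, signs aside, at the transition state, acetonitrile in the conductor-like model lowers the barrier in 46, raises it in 18 and leaves it about the same in 36: this step belongs to the 18 with the higher barrier; in SMD acetonitrile raises this step's barrier.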